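The groups at the reacting atoms can be read from the drawing of the step: `C[C@:3]12[C@H](CC#N)C[C@H:2]([N:4]=[N:7]1)[N:6]=[N:5]2>>C[C:3]1=[N:7][N:4]=[CH:2]C[C@H]1CC#N.[N:6]#[N:5]`. As drawn, from left to right, this step is a retro-Diels-Alder loss of dinitrogen from the bicyclic adduct of an azine and an alkene. C3 carries a methyl group and C2 a hydrogen atom. The ring carbon bonded to C3 bears a cyanomethyl group, and the ring carbon bonded to C2 is a methylene group. In the reactant `C[C@:3]12[N:5]=[N:6][C@H:2](C[C@H]1CC#N)[N:4]=[N:7]2`, C3 and C2 are the bridgeheads, joined by three bridges of two atoms each: N7 and N4, doubly bonded to each other; N5 and N6, likewise doubly bonded; and the two ring carbons just described. C3 is bonded to N7 and N5, and C2 to N4 and N6. The product side holds two separate molecules. The first, `C[C:3]1=[N:7][N:4]=[CH:2]C[C@H]1CC#N`, is a six-membered ring of four carbon atoms and two adjacent nitrogen atoms. The second, `[N:6]#[N:5]`, is dinitrogen, made up of N5 and N6. Two bonds break, C3-N5 and N6-C2, and no pair of atoms is newly joined. C3-N7 rises to a double bond, C2-N4 rises to a double bond, N4-N7 drops to a single bond, and N5-N6 becomes a triple bond. C3 and C2 are drawn as stereocentres in the reactant; in the product ring each is a doubly bonded carbon. Both levels are run on one set of geometries, from B3LYP-D3(BJ)/def2-SVP; a reaction energy is the difference between the separate, relaxed molecules of the two sides; the comparison is of electronic energies in the gas phase. This step's reaction energy reads -38.5 kcal/mol at M06-2X/def2-TZVP and -36.6 kcal/mol at ωB97M-V/def2-TZVP: a shift of +1.9 kcal/mol. Within the class, over 538 counted steps, the shift has its median at +2.1 kcal/mol; +1.8 kcal/mol to +2.5 kcal/mol holds eight of ten; this step is among those counted and lies inside that span. As to a further step of the class, add 2.1 kcal/mol to its reaction energy at M06-2X/def2-TZVP to estimate the one at ωB97M-V/def2-TZVP; 0.4 kcal/mol is the margin (how far that span reaches from its median); what the margin covers is the shift's spread among the counted steps, not the error of either level. On this step: -38.5 kcal/mol plus 2.1 kcal/mol gives -36.4 kcal/mol; the value computed at ωB97M-V/def2-TZVP is -36.6 kcal/mol, 0.2 kcal/mol away, inside the margin.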